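In `O=[C:2](O)[NH2:5]` the carbon C2 carries a carbonyl oxygen, a hydroxyl group and the amino nitrogen N5. In `C[C:3](N)=[CH2:8]` the carbon C3 carries a methyl group and an amino group of its own and is double-bonded to the methylene end C8.

What has to happen to reach `C[C:3](N)([CH2:8][C:2](=O)O)[NH2:5]`? C8-C2 forms and C3-N5 forms, while C2-N5 breaks. C3-C8, drawn double in the alkene, drops to a single bond. The carboxyl carbon ends on C8, and C3 ends with two amino groups and the methyl group.

What shape does the saddle point take? The reacting atoms C2, N5, C3 and C8 form a ring of four atoms there. The saddle point and the minima on both sides of it were optimised at B3LYP-D3(BJ)/def2-SVP in the gas phase; every other level is a single point on those geometries.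

How high is the climb, and how much does its number move when the level changes? A convention comes before any energy: unless something else is named, an energy here is an electronic energy at B3LYP-D3(BJ)/def2-SVP in the gas phase, and a barrier is counted from the separated molecules.

What does leaving the geometry's own level do? The calculation gives two shifts. In electronic energy in the gas phase, the change from B3LYP-D3(BJ)/def2-SVP to B3LYP/def2-SVP//B3LYP-D3(BJ)/def2-SVP raises the barrier, counted from the separated molecules, by 6.2 kcal/mol. For the other level, in electronic energy in the gas phase, the change from B3LYP-D3(BJ)/def2-SVP to M06-2X/def2-TZVP//B3LYP-D3(BJ)/def2-SVP raises the barrier, counted from the separated molecules, by 4.2 kcal/mol.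

Where do the barriers themselves stand, taken in the same order of levels? At the geometry's own level the calculation gives a barrier in electronic energy above the separated molecules at B3LYP-D3(BJ)/def2-SVP in the gas phase that comes to 37.0 kcal/mol. Next the calculation gives a barrier in electronic energy above the separated molecules at B3LYP/def2-SVP//B3LYP-D3(BJ)/def2-SVP in the gas phase that comes to 43.2 kcal/mol. For the remaining level the calculation gives a barrier in electronic energy above the separated molecules at M06-2X/def2-TZVP//B3LYP-D3(BJ)/def2-SVP in the gas phase that comes to 41.2 kcal/mol.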